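`FC(F)(F)O/[CH:9]=[CH:6]/COC/[CH:5]=[CH:2]/[CH:7]=[CH2:4]`

A trifluoromethoxy group sits on C9 and an ether tether on C6, the two carbons of one double bond, in `FC(F)(F)O/[CH:9]=[CH:6]/COC/[CH:5]=[CH:2]/[CH:7]=[CH2:4]>>FC(F)(F)O[C@H:9]1[CH2:4][CH:7]=[CH:2][C@@H:5]2COC[C@@H:6]21`. The step drawn here, read from left to right, is an intramolecular Diels-Alder reaction. The reactant is a single open chain. C9 and C6 each carry one hydrogen, and the oxygen of the trifluoromethoxy group is bonded directly to C9. From C6 the chain runs through a methylene group, the ether oxygen and a further methylene group to C5. C5 is doubly bonded to C2, C2 is singly bonded to C7, and C7 is doubly bonded to C4, a terminal methylene carbon. The four carbons C4, C7, C2 and C5 thus make up the conjugated diene, with the tether on its end atom C5 and only hydrogens on its other end atom C4. C9 and C6 are its two-carbon partner. Two bonds form: C4-C9 joins the unsubstituted diene end to the carbon bearing the trifluoromethoxy group, and C5-C6 joins the two carbons that carry the tether. In the same step, C9-C6, C4-C7 and C2-C5 each drop to a single bond, and C7-C2 rises to a double bond. No bond breaks. The product is bicyclic: a new six-membered carbocycle, with its one double bond at C7-C2, is fused along C5-C6 to a new five-membered ring that holds the ether oxygen. C9 now bears the trifluoromethoxy group and one hydrogen between two ring carbons, and C4 is a ring methylene. Gas phase, electronic energies, barriers from the reactant at its lowest located minimum; the geometries come from B3LYP-D3(BJ)/def2-SVP. 25.5 kcal/mol at B3LYP-D3(BJ)/def2-SVP, 29.3 kcal/mol at ωB97M-V/def2-TZVP: this step's barrier moves by +3.8 kcal/mol between the two. The class's own record, 329 steps computed alike: a median move of +5.0 kcal/mol, eight of ten from +4.1 kcal/mol to +6.1 kcal/mol: this step lies under the lower end of that span. A next step of this class computed alike: its barrier at B3LYP-D3(BJ)/def2-SVP plus the class's median, give or take 1.1 kcal/mol, is what to expect at ωB97M-V/def2-TZVP: it held in eight of ten or more of these steps. On this step itself 25.5 kcal/mol with the median added gives 30.5 kcal/mol, 1.2 kcal/mol from the 29.3 kcal/mol at ωB97M-V/def2-TZVP: outside that allowance.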